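`C[C@@H:8](c1ccoc1)[OH:7].C1CC[C:9](=[O:3])C1>>C[C:8](c1ccoc1)=[O:7].C1CC[CH:9]([OH:3])C1`

`C[C@H:8](c1ncco1)[OH:7].C1CC[C:9](=[O:3])C1>>C[C:8](c1ncco1)=[O:7].C1CC[CH:9]([OH:3])C1`

The two reactions drawn here belong to one class: read from left to right, each is an uncatalysed transfer of two hydrogens from an alcohol to a carbonyl group.

Cyclopentanone, a five-membered carbocycle, is the carbonyl partner in both reactions, with C9 as its carbonyl carbon and O3 as its oxygen. The alcohol in both is a secondary one: C8 bears a methyl group, the hydroxyl oxygen O7, the hydrogen H8 and a five-membered ring, and O7 bears H7. Two bonds form, H8-C9 and H7-O3, and two break, H8-C8 and O7-H7: H8 passes from C8 to C9, and H7 from O7 to O3. C8-O7 rises to a double bond, and C9-O3 drops to a single bond.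

The one group that differs is the ring on C8. In the 3-furyl member it is a furan ring, with one ring oxygen, joined to C8 through a ring carbon that has no bond to that oxygen. In the oxazol-2-yl member it is an oxazole ring, with one ring nitrogen and one ring oxygen, joined to C8 through the ring carbon that lies between them. In both members the ring stands directly on C8, a reacting atom, and none of its own atoms carries a label. The products are cyclopentanol in both members and, from the alcohol, a methyl ketone whose carbonyl carbon C8 carries the furan ring or the oxazole ring.

Both levels use one set of geometries, optimised at B3LYP-D3(BJ)/def2-SVP; at 1.0 kcal/mol or less a gap counts as too close to call; every barrier below is an electronic energy in the gas phase; either member's barrier starts from the separated molecules.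

At M06-2X/def2-TZVP the barrier is 27.2 kcal/mol for the 3-furyl member and 30.9 kcal/mol for the oxazol-2-yl member: the two lie 3.7 kcal/mol apart, and the 3-furyl member has the lower barrier.

The 3-furyl member comes to a barrier of 27.8 kcal/mol at ωB97M-V/def2-TZVP, the oxazol-2-yl member to one of 31.6 kcal/mol; the gap is 3.8 kcal/mol, and the lower barrier is the 3-furyl member's.

With the change of level the 3-furyl member's barrier moves by +0.6 kcal/mol and the oxazol-2-yl member's by +0.7 kcal/mol; the gap, the oxazol-2-yl member's barrier less the 3-furyl member's, goes from +3.7 kcal/mol to +3.8 kcal/mol: a move of 0.1 kcal/mol.

Among 250 counted pairs that 226 reactions of the class form, the same change of level moves a barrier by 1.3 kcal/mol in the median and a pair's gap by 0.2 kcal/mol, sizes without sign; eight of ten gaps move by 0.3 kcal/mol or less; where the gap is called at M06-2X/def2-TZVP, in 124 pairs, the order holds at ωB97M-V/def2-TZVP in 112, turns in none and is too close to call in 12; the count takes in this pair too.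

If a further pair of this class is in question, the gap at M06-2X/def2-TZVP carries over to ωB97M-V/def2-TZVP as it is, within 0.3 kcal/mol in eight cases of ten; against a gap's 0.2 kcal/mol, a barrier's own median move is 1.3 kcal/mol: twice as much or more; these numbers leave aside how near either level comes to the truth.

Here the gap moves by 0.1 kcal/mol, which is within the allowance of 0.3 kcal/mol; and the order stands: the lower barrier is the 3-furyl member's at M06-2X/def2-TZVP and at ωB97M-V/def2-TZVP.

How often such an estimate holds was counted on some computed cases of the class; for further cases it may hold less often.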